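`[Au+:3]<-1(<-[C:1](C)#[C:5]1c1cc(O)c(cc1[NH2:4])-n1nc2cc(ccc2n1)N)<-[C:2]1N(C=CN1c1c(C)cccc1C)c1c(cccc1C)C`

Begin with the organic partner, an aryl alkyne held side-on by gold at its C1-C5 triple bond. C1 carries a methyl group and C5 sits on a benzene ring. That ring bears the amino nitrogen N4 on the carbon ortho to C5, a hydroxy group para to N4, and a benzotriazolyl group, itself carrying an amino group, meta to N4. Here is the step: `[Au+:3]<-1(<-[C:1](C)#[C:5]1c1cc(O)c(cc1[NH2:4])-n1nc2cc(ccc2n1)N)<-[C:2]1N(C=CN1c1c(C)cccc1C)c1c(cccc1C)C>>[Au:3]([C:5]1c2cc(O)c(-n3nc4cc(N)ccc4n3)cc2[NH2+:4][C:1]=1C)<-[C:2]1N(C=CN1c1c(cccc1C)C)c1c(C)cccc1C`. The source of structures and energies is a neural network potential, OrbMol v2. What else sits on the metal? In the starting complex Au3 carries a dixylyl imidazolylidene carbene. The step is the closure of a five-membered ring by a neighbouring heteroatom on a gold-bound alkyne. By the drawing, C1-N4 forms while Au3-C1 breaks. Read the end of the drawing: C1, C5, N4 and the benzene carbons between them now form one new ring, gold sits on C5 with its carbene still attached, and N4 carries the positive charge along with both its hydrogens. The system is a cation with one charge, computed without a counterion.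

The forecaster had the drawing, the kind of step, the method and a note on the starting form, and no number. The forecaster reasoned that the carbene, a strong donor, left this cationic gold a good electrophile but not an extreme one, and that the flanking xylyl groups shielded the metal from too far away to strain the ring closure. It took C1 as the only sensible target, as the methyl group there helped carry positive charge and closure at C5 would have made an impossibly small ring. It saw N4 as a nitrogen whose lone pair was partly delocalised, enriched by the para hydroxy group and mildly drained by the benzotriazolyl group. The main cost, it judged, was geometric: the nitrogen had to reach across a rigid ortho framework while the alkyne bent and the gold slipped onto C5, and that pointed to a moderate barrier. It reasoned that the product left the charge on an anilinium with no base to take a proton, that only the new carbon–nitrogen bond and a strong gold–carbon bond stood against that, and it judged the step roughly balanced and a touch uphill. From so balanced a step it expected a mid-to-late saddle point, with Au3-C1 well stretched.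

Now turn to the calculation. How far has the nitrogen come? At the transition state C1-N4 is 2.31 Å, at the end 1.52 Å. The forecast of 1.98 Å for C1-N4 in the transition structure turned out 0.33 Å too short. And the gold? Au3-C1 passes from 2.23 Å through 2.70 Å at the saddle to 3.07 Å. The guess for Au3-C1 at the saddle point, 2.62 Å, lay 0.08 Å too short. Au3-C5 runs from 2.23 Å through 2.08 Å at the saddle point to 2.04 Å. The angle Au3-C5-C1 moves from 74° at the start to 106° at the saddle and to 130° at the end. What about the alkyne itself? C5-C1 stands at 1.26 Å at the transition state, against 1.23 Å at the start and 1.33 Å at the end. And the carbene? Au3-C2 is 2.03 Å at the start, 2.03 Å at the saddle and 2.04 Å at the end. At the transition state the angle C2-Au3-C5 is 173°, at the end 175°.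

Then come the energies. OrbMol v2 approximates ωB97M-V/def2-TZVPD, and a small network trained at that level on similar steps corrected the electronic energies. The electronic energies hold no zero-point energy. Gas-phase electronic energy is meant, measured from the first minimum. This step has an 11.7 kcal/mol barrier. A single starting conformer stands behind the barrier. And the forecast? The forecast of 13.0 kcal/mol for the barrier turned out 1.3 kcal/mol too high. Where does the step land? The end lies 9.0 kcal/mol below the start. The product then faces a return barrier of 20.7 kcal/mol. How did the forecaster fare on this? On end minus start the forecaster offered 2.0 kcal/mol, which is 11.0 kcal/mol too high.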